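Let us start with what stands on the board. One partner is `[CH2-:9][N+:8]#[C:6]CC`: an ethyl group sits on C6, C6 is triply bonded to the positively charged N8, and N8 carries the methylene end C9 with its formal negative charge. The other partner is `[CH2:3]=[C:1](C)[N+](=O)[O-]`: C1 bears a methyl group and the nitro group, and C3 is a bare methylene end. The product `CC[C:6]1=[N:8][CH2:9][CH2:3][C@@:1]1(C)[N+](=O)[O-]` is a five-membered ring. C6-C1 forms and C9-C3 forms, C6-N8 drops to a double bond, and C1-C3 drops to a single bond. C1 ends up bonded to four carbon or nitrogen neighbours, with no hydrogen on it.

How high is the climb, judged from the drawings alone? The forecaster reasoned that the dipole has a high-lying filled orbital concentrated on C9, but probably mistook the end, since in a simple nitrile ylide that orbital is usually largest on the nitrile carbon, here C6. It reasoned that the nitro group leaves the alkene with an empty orbital weighted toward C3. On those premises, the forecaster thought that the reach of C9 toward C3 should be the main interaction. It expected the methyl group on C1 to cost something, and it expected the ethyl group on C6 to count for nothing much. The forecaster concluded that a barrier should remain, since the linear dipole would have to bend. For the reaction energy, the forecaster argued that two pi bonds would be traded for two sigma bonds. It assumed that the dipole starts high in energy, so the ring should lie well beneath the reactants.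

Now we need a convention: what follows is electronic energy at ωB97M-V/def2-TZVP on geometries from B3LYP-D3(BJ)/def2-SVP in the gas phase wherever nothing else is named, with each barrier counted from the separated molecules. For this saddle point we write down a -1.6 kcal/mol barrier in electronic energy above the separated molecules at ωB97M-V/def2-TZVP//B3LYP-D3(BJ)/def2-SVP in the gas phase. The blind forecast of 6.0 kcal/mol for the barrier in electronic energy above the separated molecules at ωB97M-V/def2-TZVP//B3LYP-D3(BJ)/def2-SVP in the gas phase lies 7.6 kcal/mol over the calculated value. On the other side of the arrow stands a -78.9 kcal/mol reaction energy in electronic energy between the separate, relaxed molecules of the two sides at ωB97M-V/def2-TZVP//B3LYP-D3(BJ)/def2-SVP in the gas phase. As for that quantity, the blind forecast of -56.0 kcal/mol for the reaction energy in electronic energy between the separate, relaxed molecules of the two sides at ωB97M-V/def2-TZVP//B3LYP-D3(BJ)/def2-SVP in the gas phase lies 22.9 kcal/mol over the calculated value.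

The same saddle point carries other numbers, and we walk through them one kind at a time. With the vibrations' lowest levels included, going from electronic energy to electronic energy with zero-point energy at B3LYP-D3(BJ)/def2-SVP in the gas phase raises the barrier, counted from the separated molecules, by 1.2 kcal/mol. Next, going from electronic energy to enthalpy at B3LYP-D3(BJ)/def2-SVP in the gas phase moves the barrier, counted from the separated molecules, by 0.8 kcal/mol, which counts as about the same. The free energy of activation is the difference in Gibbs energy between the saddle point and the reactants, enthalpy and entropy both counted at a stated temperature and standard state. Here going from electronic energy to free energy (harmonic, 1 atm) at B3LYP-D3(BJ)/def2-SVP in the gas phase raises the barrier, counted from the separated molecules, by 13.6 kcal/mol, and the calculation arrives at a 12.0 kcal/mol barrier in free energy (harmonic, 1 atm) above the separated molecules at ωB97M-V/def2-TZVP//B3LYP-D3(BJ)/def2-SVP in the gas phase. Treating the soft vibrations differently, we get a 12.6 kcal/mol barrier in free energy (low modes after Grimme, 1 atm) above the separated molecules at ωB97M-V/def2-TZVP//B3LYP-D3(BJ)/def2-SVP in the gas phase. What is left is the standard state, and changing it in the harmonic treatment gives a 10.1 kcal/mol barrier in free energy (harmonic, 1 M) above the separated molecules at ωB97M-V/def2-TZVP//B3LYP-D3(BJ)/def2-SVP in the gas phase.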